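`O=C[C:3]([CH:7]=[CH2:6])=[CH2:1].C[C:4](c1ccccc1)=[S:8]>>C[C@:4]1(c2ccccc2)[CH2:6][CH:7]=[C:3](C=O)[CH2:1][S:8]1`

`N#C[C:3]([CH:7]=[CH2:6])=[CH2:1].C[C:4](c1ccccc1)=[S:8]>>C[C@@:4]1(c2ccccc2)[CH2:6][CH:7]=[C:3](C#N)[CH2:1][S:8]1`

Taken from left to right as drawn, each of the two reactions is a hetero-Diels-Alder reaction of a diene with a thiocarbonyl compound.

The two reactions differ at one place: the group on C3 of the diene is a formyl group in the formyl member and a cyano group in the cyano member. The left-hand side of each reaction holds two separate molecules. One is the diene, an open chain in which C1 and C3 are joined by a double bond, C3 and C7 by a single bond, and C7 and C6 by a double bond. The other, the same in both members, is the thiocarbonyl compound, whose C4 carries a methyl group and a phenyl group and is double-bonded to S8. The right-hand side of each reaction holds one molecule, a six-membered ring of C4, C6, C7, C3, C1 and S8. This ring contains two bonds that the left-hand side does not have: C6-C4 and C1-S8. As drawn, C3-C1 drops to a single bond, C6-C7 drops to a single bond, C4-S8 drops to a single bond, and C7-C3 rises to a double bond. The changed group therefore sits directly on an atom whose bonds change, on both sides of the reaction. C3 is next to C1, which carries the new bond to S8, and two bonds from C6, which carries the new bond to C4. In the product the group is a substituent on the ring double bond, and its own atoms stand outside the ring.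

The four numbers rest on the structures optimised in the gas phase; either member's reaction energy is a difference between the separate, relaxed molecules of the two sides: right-hand side less left-hand side; a difference of 1.0 kcal/mol or less is too close to call; above that, the lower reaction energy is the more negative or less positive one; neither the kind of energy nor the level changes: each number is an electronic reaction energy at B3LYP-D3(BJ)/def2-SVP.

The reaction energies in the gas phase are -39.1 kcal/mol (the formyl member) and -36.6 kcal/mol (the cyano member); the two differ by 2.5 kcal/mol, with the formyl member the lower.

The formyl member has a reaction energy of -38.3 kcal/mol in a conductor-like polarizable continuum model of acetonitrile, the cyano member one of -35.6 kcal/mol; the difference comes to 2.7 kcal/mol, and the lower value belongs to the formyl member.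

Run the cyano member's reaction forwards and the formyl member's backwards, on paper: the energy of that exchange is the cyano member's reaction energy less the formyl member's.

On going from the gas phase to the conductor-like model of acetonitrile the reaction energy of the formyl member shifts by +0.8 kcal/mol, the one of the cyano member by +1.0 kcal/mol: the difference goes from +2.5 kcal/mol to +2.7 kcal/mol, a change of 0.2 kcal/mol.

The count for this class covers 32 pairs built from 54 reactions: a pair's difference changes by a median of 0.2 kcal/mol, against 1.5 kcal/mol for a reaction energy alone, both as sizes; in eight pairs out of ten the change is 0.5 kcal/mol or less; a lower member can be named in the gas phase in 26 pairs: in the conductor-like model of acetonitrile the same member is lower in 26, the other in none, and the call is too close in none; the pairs counted for the class include this pair.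

If a further pair from the class is to be judged, the difference in the gas phase serves as the estimate in the conductor-like model of acetonitrile, to within 0.5 kcal/mol eight times out of ten; the ranking is kept in 26 of 26 ranked pairs; single reaction energies are shifted at least twice as much, 1.5 kcal/mol against 0.2 kcal/mol in the median; the counts compare one setting with the other and give no verdict on the continuum model.

In this pair the difference changes by 0.2 kcal/mol, within the rule's 0.5 kcal/mol; the formyl member stays the lower member, in the gas phase and in the conductor-like model of acetonitrile.

How often such an estimate holds was counted on some computed cases of the class; for further cases it may hold less often.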